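How do these two molecules join up, and how high is the barrier on the way?

Good question; let us take it slowly and start at the reactant end of the path, with both molecules as drawn. The step is `CC(C)O[c:5]1[n:4][n:6][cH:10][n:8][n:1]1.C[C:2]#[CH:11]>>CC(C)O[C@@:5]12[N:4]=[N:6][C@@H:10]([N:8]=[N:1]1)[C:2](C)=[CH:11]2`. The step drawn here, read from left to right, is a Diels-Alder reaction of an azine with an alkyne.

Read the left molecule atom by atom. It is a six-membered ring with four nitrogens and two carbons. Going round it, the atoms run C5, N4, N6, C10, N8, N1. C5 carries the isopropoxy group through its oxygen, and C10 carries a hydrogen. Between these two carbons lie N4 and N6 on one side, N1 and N8 on the other. The right molecule is a three-carbon alkyne: C2 carries the methyl group, C11 carries a hydrogen, and a triple bond joins the two.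

Now compare the two sides of the arrow. Two bonds form: C5-C11 and C10-C2. Each ring carbon takes up one alkyne carbon, and C5 and C10 end up linked by three bridges of two atoms: N4 and N6, N1 and N8, C2 and C11. N1-N8 and N4-N6 rise to double bonds. C5-N1, C5-N4, N8-C10 and N6-C10 drop to single bonds. C11-C2 is drawn triple on the left and double on the right.

Two conventions come in here. The level is B3LYP-D3(BJ)/def2-SVP in the gas phase, the energies are given in electronic energy and a barrier is counted from the complex of the two partners, unless something else is named. By bond order is meant the Wiberg bond order in the IAO basis, by charge the IAO charge.

Now keep your eye on C5-C11 and C10-C2 along the path. 24% into the stretch of the path in which the bonds change, the electronic energy at B3LYP-D3(BJ)/def2-SVP in the gas phase stands at 19.0 kcal/mol above the complex of the two partners; C5-C11 is 2.32 Å long (bond order 0.15), C10-C2 is 2.35 Å long (0.14).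

Where does the transition state lie? 44% of the stretch of the path in which the bonds change lies before the transition state. The climb to it meets a barrier that comes to 23.5 kcal/mol in electronic energy above the complex of the two partners at B3LYP-D3(BJ)/def2-SVP in the gas phase. Beside it stands a barrier that comes to 25.3 kcal/mol in electronic energy above the complex of the two partners at ωB97M-V/def2-TZVP//B3LYP-D3(BJ)/def2-SVP in the gas phase.

Which of the two forming bonds has come further at that saddle point? C5-C11 and C10-C2 are about equally far along at the transition state. And how far have the two come there? At the transition state the two forming bonds stand, on average, at 33% of their change in bond order; under 40% counts as early and over 60% as late, so it is early; the per cent of the stretch measures something else, the place on the way.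

Do they change together along the path, or one after the other? Along the path C10-C2 and C5-C11 change together. At what place does each reach the midpoint of its change? C5-C11 reaches half of its change at 56% of the stretch of the path in which the bonds change, and C10-C2 reaches half of its change at 56% of that stretch. The path runs in one stage.

Look again at C5-C11 and C10-C2. 76% into the stretch of the path in which the bonds change, the electronic energy at B3LYP-D3(BJ)/def2-SVP in the gas phase stands at 2.7 kcal/mol above the complex of the two partners; C5-C11 is 1.79 Å long (bond order 0.76), C10-C2 is 1.78 Å long (0.77). The path goes on beyond the point at 76% of that stretch: the energy there is still 26.6 kcal/mol above the minimum at the product end of the path. The step as a whole has a reaction energy of -23.9 kcal/mol in electronic energy between the minima at the two ends of the path at B3LYP-D3(BJ)/def2-SVP in the gas phase.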